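Let us stand at the reactant end of the path and put the whole change on the board: `Fc1c(F)c(F)c([C@H:5]([C:7]#[CH:4])[O:2][CH:3]=[CH2:6])c(F)c1F>>Fc1c(F)c(F)c([CH:5]=[C:7]=[CH:4][CH2:6][CH:3]=[O:2])c(F)c1F`. We read the left side atom by atom. C5 is a single carbon with four different neighbours: a hydrogen, a benzene ring carrying five fluorines, the alkyne carbon C7 and the ether oxygen O2. C7 is triply bonded to C4, the terminal alkyne carbon with its hydrogen. O2 has its other bond to C3, and C3 is doubly bonded to C6, the methylene end of a vinyl group. So the chain runs C6, C3, O2, C5, C7, C4: six atoms in a row.

Now the right side. C6 is a methylene group bonded to both C3 and C4, and O2 is the oxygen of an aldehyde at C3. C5 carries the fluorinated ring and one hydrogen and is doubly bonded to C7, which is doubly bonded to C4. The two ends of our chain are joined and the chain is cut in its middle: C6-C4 forms and O2-C5 breaks. The drawing shifts around them as well: C3-O2 rises to a double bond, C5-C7 rises to a double bond, C6-C3 drops to a single bond, and C7-C4 drops from a triple to a double bond.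

The step drawn here, read from left to right, is a propargyl Claisen-type [3,3]-sigmatropic rearrangement to an allene. In the computed transition state, the group on the carbon losing its bond to oxygen is pseudo-axial: seen along the breaking bond, it lies nearer than that carbon's hydrogen to the carbon beyond the oxygen; the pseudo-equatorial arrangement was not computed, so this barrier is that of the pseudo-axial arrangement alone and is not shown to be the reaction's lowest.

We keep our eyes on C6-C4 and O2-C5 along the path. What follows is electronic energy at B3LYP-D3(BJ)/def2-SVP in the gas phase, with each barrier counted from the minimum at the reactant end of the path, wherever nothing else is named. The bond orders are of Wiberg's kind, in the IAO basis.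

Take those two bonds, C6-C4 and O2-C5, as distances and bond orders. 4% into the stretch of the path in which the bonds change, the electronic energy at B3LYP-D3(BJ)/def2-SVP in the gas phase stands at 13.7 kcal/mol above the minimum at the reactant end of the path; C6-C4 is 2.72 Å long (bond order 0.04), O2-C5 is 1.49 Å long (0.85).

C6 and C4 stand at the ends of the chain, and in the transition state the reacting atoms form a ring of six atoms. Where along the stretch does the transition state lie? The transition state lies at 37% of the stretch of the path in which the bonds change. How far have C6-C4 and O2-C5 come at that point? At the transition state the two forming and breaking bonds stand, on average, at 37% of their change in bond order; under 40% counts as early and over 60% as late, so it is early; the per cent of the stretch measures something else, the place on the way.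

How high does the climb to this ring of C6, C3, O2, C5, C7 and C4 go? The calculation gives a barrier of 22.9 kcal/mol above the minimum at the reactant end of the path, in electronic energy at B3LYP-D3(BJ)/def2-SVP in the gas phase. Beside it stands a barrier of 29.1 kcal/mol above the minimum at the reactant end of the path, in electronic energy at ωB97M-V/def2-TZVP//B3LYP-D3(BJ)/def2-SVP in the gas phase. Along the path the bonds change in one stage.

Past the saddle we look again at C6-C4 and O2-C5. 52% into the stretch of the path in which the bonds change, the electronic energy at B3LYP-D3(BJ)/def2-SVP in the gas phase stands at 20.1 kcal/mol above the minimum at the reactant end of the path; C6-C4 is 2.24 Å long (bond order 0.42), O2-C5 is 2.03 Å long (0.27). At 52% of that stretch the path is not yet at its end: the energy there lies 50.8 kcal/mol above the minimum at the product end of the path. The calculation finds a reaction energy that comes to -30.7 kcal/mol between the minima at the two ends of the path, in electronic energy at B3LYP-D3(BJ)/def2-SVP in the gas phase.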